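Which bonds change in the step `Fc1ccc([C:5]#[N+:8][CH2-:3])cc1.FC(F)C[C:7]#[CH:4]>>Fc1ccc([C:5]2=[N:8][CH2:3][C:7](CC(F)F)=[CH:4]2)cc1`, and what stands at each reacting atom as drawn?

The step drawn here, read from left to right, is a 1,3-dipolar cycloaddition of a nitrile ylide to an alkyne.

Two bonds have to be made, C5-C4 and C3-C7, and the drawing marks none as broken. The nitrile ylide is a chain of three reacting heavy atoms, C5, N8 and C3. C5 carries a para-fluorophenyl group and is triply bonded to N8, which bears a formal positive charge. C3 is a methylene carbon with a formal negative charge, singly bonded to N8. The alkyne brings the other two reacting atoms, C4 and C7, joined by a triple bond. C4 is the terminal carbon and holds one hydrogen. C7 is the internal carbon and carries a methylene group, and that methylene group is attached to a carbon bearing two fluorine atoms and one hydrogen. The new bonds pair the ends as follows: the terminal alkyne carbon C4 joins C5, the end of the ylide that carries the aryl group, and the substituted alkyne carbon C7 joins the methylene end C3. C4-C7 drops to a double bond. The product is a five-membered ring closed through C5, N8, C3, C7 and C4, with a double bond from C5 to N8. Its nitrogen and its methylene carbon carry zero formal charge as drawn.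

One level serves throughout, B3LYP-D3(BJ)/def2-SVP, and the energies are electronic; every structure stays as optimised in the gas phase; a solvent model changes the energy alone; each barrier stands above the separated molecules. From the gas phase to a conductor-like polarizable continuum model of toluene this step's barrier goes from 5.5 kcal/mol to 6.2 kcal/mol: the change of medium shifts the barrier by +0.7 kcal/mol. Taking the 305 counted steps of the class together, the shift of the barrier has +1.0 kcal/mol as its median and +0.6 kcal/mol to +1.4 kcal/mol as the span of eight in ten; this step, itself counted, lies within that span. Turning to a further step of this class, the barrier in the conductor-like model of toluene is estimated as the one in the gas phase plus 1.0 kcal/mol, plus or minus 0.4 kcal/mol, the span's greatest distance from the median; the margin takes up the spread of the shift: how near a continuum model comes to a real solvent is another matter. For the step at hand, 5.5 kcal/mol plus 1.0 kcal/mol gives 6.5 kcal/mol, and the calculation in the conductor-like model of toluene has 6.2 kcal/mol, so that 0.3 kcal/mol lies between the two, inside the margin; the barrier in the gas phase, left as it is, lies 0.7 kcal/mol from the value computed in the conductor-like model of toluene.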